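`O=[C:5]1[CH2:7]/[C:1](=C/Cc2ccccc2)[O:3]1`

Watch four bonds, C7-C5, O3-C1, C7-C1 and C5-O3: what becomes of each of them? You can read it off the drawing: `O=[C:5]1[CH2:7]/[C:1](=C/Cc2ccccc2)[O:3]1>>O=[C:5]=[O:3].C(Cc1ccccc1)=[C:1]=[CH2:7]`. The step drawn here, read from left to right, is a loss of carbon dioxide from a 4-alkylidene beta-lactone to an allene. The left side is a single molecule, and you see that it holds a four-membered ring. Which atoms make up that ring? They are C5, which carries the carbonyl oxygen, then the methylene carbon C7, then C1, then the ring oxygen O3, which is joined back to C5. What sits on C1 outside the ring? A double bond to a carbon bearing one hydrogen and a benzyl group. The right side holds two molecules. One is carbon dioxide, with C5 at its centre, double-bonded to O3 and to the carbonyl oxygen. The other is the allene, with C1 at its centre, double-bonded to the terminal methylene carbon C7 and to the carbon bearing the benzyl group. Which bonds are gone? C7-C5 breaks, and O3-C1 breaks. Which are new? C7-C1 rises to a double bond, and C5-O3 rises to a double bond. The two levels differ in how the energy is computed, not in the structures: the geometries are those of B3LYP-D3(BJ)/def2-SVP; each reaction energy is taken between the separate, relaxed molecules of the two sides; the comparison is of electronic energies in the gas phase. The reaction energy of this step is 1.6 kcal/mol at B3LYP-D3(BJ)/def2-SVP, -4.3 kcal/mol at B3LYP-D3(BJ)/def2-TZVP: the reaction energy shifts by -5.9 kcal/mol; so the reaction energy changes sign with the level. In this class, with 60 steps counted, the median shift is -6.2 kcal/mol, with eight of ten between -7.3 kcal/mol and -5.8 kcal/mol; this step is among those counted and lies inside that span. As to a further step of the class, the class's rule gives that step's reaction energy at B3LYP-D3(BJ)/def2-TZVP as the one at B3LYP-D3(BJ)/def2-SVP less 6.2 kcal/mol, usually to within 1.1 kcal/mol, that span's farthest reach from its median; such a margin covers the move from one level to the other and says nothing of the error left at the second. This step by the rule: 1.6 kcal/mol less 6.2 kcal/mol comes to -4.6 kcal/mol, where B3LYP-D3(BJ)/def2-TZVP gives -4.3 kcal/mol; the difference, 0.3 kcal/mol, is inside the margin.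

How often such an estimate holds was counted on some computed cases of the class; for further cases it may hold less often.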